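We write the step on the board: `c1ccc(cc1)CNC(=O)N1C([C@]([C@@H]1Oc1ccc(C(O)=O)cc1)(C[CH:1]=[CH2:3])CC)=O.C1([C:6]#[N+:8][O-:2])CCCCC1>>C1CCCCC1[C:6]1[CH2:3][C@@H:1]([O:2][N:8]=1)C[C@@]1(C(N([C@H]1Oc1ccc(C(=O)O)cc1)C(NCc1ccccc1)=O)=O)CC`. The drawing shows a cycloaddition of a nitrile oxide to a terminal alkene.

The forecaster thought that the beta-lactam, the urea and the aryl ether should have little electronic effect on the alkene. It reasoned that the methylene spacer should keep them out of the reaction. The forecaster concluded that the alkene should behave as an ordinary monosubstituted olefin. The forecaster had the drawings, the changing bonds, the method and the questions, but no number.

Let us read the labels with care. C3 is the terminal carbon of the alkene and C1 is the internal one, bearing the chain. C6 is the nitrile oxide carbon, joined to the cyclohexyl ring, and O2 is the oxygen at the other end of that unit. C3-C6 forms and C1-O2 forms, and the new ring of the product closes through C1, C3, C6, N8 and O2.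

The forecaster reasoned that C3-C6 should be the shorter of the two forming bonds at the transition state. It argued that the carbon end of the dipole should have the larger frontier orbital coefficient. It thought that C3 should be easy to reach. The forecaster expected C1-O2 to be longer because the oxygen end would have to approach the more substituted carbon.

Next comes the height of the barrier. The forecaster reasoned that a reactive dipole and a strongly exothermic reaction should keep the barrier down, and that the bent geometry needed at the dipole should cost distortion energy. It thought that the polar dipole could be held beforehand by the acidic hydrogen of the carboxylic acid, by the urea hydrogen, or by contact with the aromatic rings. It expected some of that binding to be lost at the alkene, and it reasoned that this loss should raise the barrier.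

Now we turn to the calculation. OrbMol v2 (a neural network potential) yielded both geometries and energies. The potential approximates ωB97M-V/def2-TZVPD. Geometries and energies both include a correction from a small network taught on similar steps at the potential's target DFT level. We fix one convention for the energies: counting starts at the partners' complex, with gas-phase electronic energy.

How high is the barrier? We find an 18.0 kcal/mol barrier. The blind forecast of 15.0 kcal/mol for the barrier lay 3.0 kcal/mol too low. The energy balance of the step comes next, and we write down a reaction energy of -43.4 kcal/mol between the two end minima. Just one starting conformer and arrangement of the partners was followed.

Now we look at the bonds themselves. For the numbers we quote on them, bond orders (Wiberg) and charges are from GFN2-xTB. Within the alkene and the dipole we read a bond order of 1.68 for C3-C1 at the saddle, a bond order of 2.11 for C6-N8 and a bond order of 1.34 for N8-O2. For the two forming bonds we read a bond order of 0.28 for C3-C6 and a bond order of 0.19 for C1-O2.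

Lengths are what we came for, and the product gives us the scale. Its computed structure has a C3-C6 length of 1.51 Å at the path's product end and C1-O2 at 1.44 Å at the product end of the path. On the carbon side, the saddle point has C3-C6 of length 2.15 Å in the transition structure. The forecast of 2.22 Å for C3-C6 came out 0.07 Å too long. On the oxygen side, the same structure has a C1-O2 distance of 2.30 Å in the transition state. The forecast of 2.38 Å for C1-O2 came out 0.08 Å too long.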